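Which bonds must you make and break in `C[N+:4](=[CH2:10])[CH-:1]/[CH:2]=[C:5](/c1cccc(Cl)c1)[CH3:8]>>C[N:4]([CH3:10])/[CH:1]=[CH:2]\[C:5](c1cccc(Cl)c1)=[CH2:8]`? You make H8-C10 and you break H8-C8. The step drawn here, read from left to right, is a [1,6] shift of hydrogen from a methyl group, cis to the dipole on the far carbon of the vinyl group, to the methylene end of a vinyl azomethine ylide, giving an N-methyl-1-aminodiene. What does the reactant look like? N4 carries a formal positive charge and bears a methyl group, a double bond to the methylene carbon C10, and a single bond to C1. C1 carries the formal negative charge and one hydrogen, and it is joined to C2. C2 is double-bonded to C5. What sits on C5? Two groups: the methyl carbon C8, which holds H8 and two further hydrogens, and a phenyl ring with chlorine at its meta position. And at the receiving end? C10 holds two hydrogens in the reactant. Now the product, uncharged as drawn. C10 is a methyl group on N4, with H8 as its third hydrogen, and N4-C10 drops to a single bond. C8 is a methylene end: C8-C5 rises to a double bond. C2-C1 rises to a double bond, and C5-C2 drops to a single bond, which leaves a diene running C1, C2, C5, C8, with the nitrogen on C1. On geometries from B3LYP-D3(BJ)/def2-SVP throughout: electronic energies in the gas phase, with barriers from the reactant at its lowest located minimum. This step's barrier is 6.5 kcal/mol at B3LYP-D3(BJ)/def2-SVP and 8.8 kcal/mol at B3LYP-D3(BJ)/def2-TZVP: it moves by +2.3 kcal/mol. That move has a median of +2.2 kcal/mol in its class (127 steps computed alike) and runs from +1.8 kcal/mol to +2.5 kcal/mol in eight of ten: this step lies inside that span. Take the barrier at B3LYP-D3(BJ)/def2-SVP of a next step computed alike and add the median of its class; the barrier at B3LYP-D3(BJ)/def2-TZVP should lie within 0.4 kcal/mol of that: no fewer than eight of ten counted steps lay within the allowance. Taken as it is, this step's barrier at B3LYP-D3(BJ)/def2-SVP misses the one at B3LYP-D3(BJ)/def2-TZVP by 2.3 kcal/mol; the sum with the median, 8.7 kcal/mol, is 0.1 kcal/mol off, within the allowance. The 127 steps counted include this step.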